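`COC[C:1]#[N+:7][N-:10][C:5]1=[C:2]([CH3:6])CCCC1`

A: Start with the reactant as drawn. C1 carries a methoxymethyl group and is triply bonded to N7. N7 is bonded to N10, and N10 to C5, a carbon of a six-membered ring. C5 is doubly bonded to its ring neighbour C2, and C2 carries the methyl carbon C6. N7 bears a formal positive charge, N10 a formal negative one.

B: And the whole step?

A: Drawn with labels, it runs `COC[C:1]#[N+:7][N-:10][C:5]1=[C:2]([CH3:6])CCCC1>>COC/[CH:1]=[N:7]/[N:10]=[C:5]1/CCCC[C:2]1=[CH2:6]`. As drawn, from left to right, this step is a [1,6] shift of hydrogen from a methyl group, cis to the dipole on the far carbon of the vinyl group, to the nitrile carbon of an N-vinyl nitrile imine, giving an azine. This shift is one of two rival steps of this nitrile imine, and this calculation does not show it to beat the other, ring closure to a 4H-pyrazole.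

B: Which bonds must change, going by the drawing?

A: H6 is the atom that moves: H6-C6 breaks and H6-C1 forms. C6-C2 rises to a double bond, C5-N10 rises to a double bond, and C2-C5 drops to a single bond.

B: What does the product look like around those atoms?

A: C1 now carries the former H6 and the methoxymethyl group and is doubly bonded to N7. C5 is doubly bonded to N10, and C2 carries a methylene end, C6, in the same six-membered ring. The formal charges on N7 and N10 are gone.

B: Which structures carry the energies?

A: The saddle point and the minima on both sides were optimised at B3LYP-D3(BJ)/def2-SVP. Every other level is a single point on those structures.

B: Then the open questions are these: how high is the saddle point at that level, what does each other level give for it, and what does each give for the reaction energy?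

A: For the energies, unless something else is named, barriers are counted from the reactant at its lowest located minimum and given in electronic energy, in the gas phase, at B3LYP-D3(BJ)/def2-SVP. The calculation finds a barrier of 26.7 kcal/mol in electronic energy above the reactant at its lowest located minimum at B3LYP-D3(BJ)/def2-SVP in the gas phase.

B: And the single points, one functional after another?

A: One single point gives a barrier of 30.0 kcal/mol in electronic energy above the reactant at its lowest located minimum at M06-2X/def2-TZVP//B3LYP-D3(BJ)/def2-SVP in the gas phase. Another gives a barrier of 25.7 kcal/mol in electronic energy above the reactant at its lowest located minimum at PBE0-D3(BJ)/def2-SVP//B3LYP-D3(BJ)/def2-SVP in the gas phase.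

B: And that second functional on the other basis set?

A: There the computed result is a barrier of 25.6 kcal/mol in electronic energy above the reactant at its lowest located minimum at PBE0-D3(BJ)/def2-TZVP//B3LYP-D3(BJ)/def2-SVP in the gas phase.

B: Now the reaction energies, in the same order.

A: The step has a reaction energy that comes to -16.3 kcal/mol in electronic energy between the reactant and the product, each at its lowest located minimum at B3LYP-D3(BJ)/def2-SVP in the gas phase. The single points then give a reaction energy that comes to -20.2 kcal/mol in electronic energy between the reactant and the product, each at its lowest located minimum at M06-2X/def2-TZVP//B3LYP-D3(BJ)/def2-SVP in the gas phase. Next stands a reaction energy that comes to -15.4 kcal/mol in electronic energy between the reactant and the product, each at its lowest located minimum at PBE0-D3(BJ)/def2-SVP//B3LYP-D3(BJ)/def2-SVP in the gas phase. The remaining single point gives a reaction energy that comes to -17.0 kcal/mol in electronic energy between the reactant and the product, each at its lowest located minimum at PBE0-D3(BJ)/def2-TZVP//B3LYP-D3(BJ)/def2-SVP in the gas phase.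

B: Now each single-point barrier set against the level of the geometry, in the order you took them.

A: From B3LYP-D3(BJ)/def2-SVP to M06-2X/def2-TZVP//B3LYP-D3(BJ)/def2-SVP the barrier, counted from the reactant at its lowest located minimum, rises by 3.3 kcal/mol; both barriers are in electronic energy in the gas phase.

B: The next one?

A: From B3LYP-D3(BJ)/def2-SVP to PBE0-D3(BJ)/def2-SVP//B3LYP-D3(BJ)/def2-SVP the barrier, counted from the reactant at its lowest located minimum, moves by 1.0 kcal/mol: the two values count as about the same; both barriers are in electronic energy in the gas phase.

B: And the remaining one?

A: From B3LYP-D3(BJ)/def2-SVP to PBE0-D3(BJ)/def2-TZVP//B3LYP-D3(BJ)/def2-SVP the barrier, counted from the reactant at its lowest located minimum, falls by 1.1 kcal/mol; both barriers are in electronic energy in the gas phase.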